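Student: Looking only at the drawn structures, how close can somebody come to the barrier and the transition state of this step?

Tutor: Let us begin with what the forecaster could see, and what not. It had the structures, the bonds that change, the level and the medium, and it had no number of the calculation.

You have the same view. The step on the page is `CC(C)(C)C=[C:3]=[O:1].C[C:7](Cl)=[C:4]=O>>CC(C)(C)/C=[C:3]1\[O:1][C:4](=O)[C@@:7]1(C)Cl`. The step drawn here, read from left to right, is a [2+2] cycloaddition of two ketenes to a 4-alkylidene beta-lactone (the diketene type). Partner A is `CC(C)(C)C=[C:3]=[O:1]`, which bears O1 and C3, and partner B is `C[C:7](Cl)=[C:4]=O`, which bears C4 and C7.

Read the drawing atom by atom. C3 carries O1 and is double-bonded to the carbon bearing the tert-butyl group. C4 carries the other oxygen and is double-bonded to C7, which bears a methyl group and a chlorine. C7-C3 forms, and C4-O1 forms. C7-C4 drops to a single bond, and C3-O1 drops to a single bond. The product as drawn has a four-membered ring.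

Now the reasoning from those structures. The forecaster reasoned that C3 would engage C7 strongly. It reasoned that O1 would attack C4 only weakly. The forecaster expected chlorine to lower an empty orbital of partner B and to make it a good partner. It argued that chlorine should bring the barrier below that of the parent ketene pair. The forecaster judged that the tert-butyl group should keep the approach to C7 and C3 open from its place on a carbon forming no new bond. From that the forecaster inferred a figure for the barrier. The forecaster pictured C7-C3 as the advanced contact and C4-O1 as still long. The forecaster concluded that a small new ring, forming bonds far from their final lengths and an exothermic step should give an early transition state.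

Now the calculation. The level is ωB97M-V/def2-TZVP//B3LYP-D3(BJ)/def2-SVP in the gas phase and the energies are given in electronic energy, unless something else is named; a barrier is counted from the separated molecules. The path runs in one stage.

Two figures describe the climb. The one from the geometry calculation is a barrier in electronic energy above the separated molecules at B3LYP-D3(BJ)/def2-SVP in the gas phase that comes to 14.9 kcal/mol. The second is a barrier in electronic energy above the separated molecules at ωB97M-V/def2-TZVP//B3LYP-D3(BJ)/def2-SVP in the gas phase that comes to 18.1 kcal/mol. The blind forecast of 20.0 kcal/mol for the barrier in electronic energy above the separated molecules at ωB97M-V/def2-TZVP//B3LYP-D3(BJ)/def2-SVP in the gas phase lies 1.9 kcal/mol over the calculated value and counts as a hit. For the whole step the calculation has a reaction energy of -34.8 kcal/mol in electronic energy between the separate, relaxed molecules of the two sides at ωB97M-V/def2-TZVP//B3LYP-D3(BJ)/def2-SVP in the gas phase.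

What does the climb cost each molecule? The two partners must deform on the way up, and the electronic distortion energy of partner B at B3LYP-D3(BJ)/def2-SVP in the gas phase, 11.6 kcal/mol, is smaller than that of partner A, 23.7 kcal/mol. Set against this stands an electronic interaction energy of -20.5 kcal/mol between the two distorted partners at the transition state at B3LYP-D3(BJ)/def2-SVP in the gas phase.

The frontier orbitals come next. Partner A offers the HOMO of partner A at -6.2 eV at B3LYP-D3(BJ)/def2-SVP, and partner B offers the LUMO of partner B at -1.9 eV at B3LYP-D3(BJ)/def2-SVP. The gap from the HOMO of partner A to the LUMO of partner B at B3LYP-D3(BJ)/def2-SVP, 4.3 eV, is smaller than the gap from the HOMO of partner B to the LUMO of partner A at B3LYP-D3(BJ)/def2-SVP, 5.3 eV.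

Turn now to the geometry. For the carbon-carbon contact the calculation has C7-C3 measuring 1.51 Å at the product end of the path and C7-C3 measuring 1.77 Å at the transition state. The forecast of 2.05 Å for C7-C3 is 0.28 Å longer than the calculated value. On the carbon-oxygen side the optimised path has C4-O1 measuring 1.39 Å at the product end of the path and C4-O1 measuring 2.60 Å at the transition state. For that distance, the forecast of 2.50 Å for C4-O1 is 0.10 Å shorter than the calculated value and counts as a hit.

Lengths need a companion measure. Bond orders are Wiberg bond orders in the IAO basis and charges are IAO charges, at B3LYP-D3(BJ)/def2-SVP.

Charge comes up next. Across the pair, partner A has taken up 0.39 e of charge at the transition state, and partner B has given up 0.39 e of charge at the transition state. At the oxygen the calculation places O1 with a charge of -0.30 e at the reactant end of the path and O1 with a charge of -0.52 e at the transition state. The carbon attached to it has C3 with a charge of 0.41 e at the reactant end of the path and C3 with a charge of 0.28 e at the transition state.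

How far has each bond come? The transition state carries a C7-C3 bond order of 0.57 and a C4-O1 bond order of 0.09. The two drawn double bonds stand at a C7-C4 bond order of 1.22 and a C3-O1 bond order of 1.53. C7-C3 has made 58% of its change in bond order, and C4-O1 has made 9% of its change in bond order. At the transition state, C7-C3 is further along than C4-O1. The same structure has a synchronicity of 0.27 at the transition state. The two forming bonds have made 34% of their change in bond order on average at the transition state. The blind forecast that the transition state would be early holds: the transition state is early.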